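The forecaster thought first of a carbanion flanked by an ester group and a methylsulfonyl group. The step as drawn is `CO[C:7](=O)[CH-:1]S(C)(=O)=O.C=C(Cl)[CH:8]=[O:4]>>C=C(Cl)[C@H:8]([C@H:1](S(C)(=O)=O)[C:7](=O)OC)[O-:4]`. As drawn, from left to right, this step is a 1,2-addition of a nucleophile to the carbonyl group of an unsaturated carbonyl compound. Partner A is `CO[C:7](=O)[CH-:1]S(C)(=O)=O`, which bears C1 and C7, and partner B is `C=C(Cl)[CH:8]=[O:4]`, which bears O4 and C8.

In partner A, C1 bears one hydrogen and the formal negative charge, and it is bonded to C7, the carbonyl carbon of the ester group, and to the sulfur of the methylsulfonyl group. In partner B, C8 is the aldehyde carbon, double-bonded to O4 and joined to a carbon that carries the chlorine and a methylene end. As drawn, C1-C8 is the new bond, the C8-O4 double bond drops to a single bond, and the negative charge ends on O4, so the product is an alkoxide. The chlorine, the alkene and the two groups on C1 stay in place in the drawing, and C1 and C8 both end as stereocentres.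

The forecaster reasoned that those two groups would leave C1 a soft and relatively weak nucleophile. It reasoned that delocalisation into both groups would be partly lost as the new bond formed, and that this loss should raise the barrier. To the forecaster the electrophile looked activated, with the chlorine-bearing vinyl substituent pulling on C8. The forecaster expected the barrier to come from what the nucleophile would have to pay for its lost stabilisation. An eager electrophile should offset part of that payment. It pictured the forming bond at the transition state as clearly engaged yet short of its final length. The forecaster judged that the weakened nucleophile would place the transition state at the centre of the path.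

The calculation is taken here in four parts: the frontier orbitals, the forming bond, the charges and the energies. What can the two partners offer each other? The calculation places the HOMO of partner A at -5.5 eV at B3LYP-D3(BJ)/ma-def2-SVP (with p functions on hydrogen) and the LUMO of partner A at 0.2 eV at B3LYP-D3(BJ)/ma-def2-SVP (with p functions on hydrogen). Opposite these stand the HOMO of partner B at -7.8 eV at B3LYP-D3(BJ)/ma-def2-SVP (with p functions on hydrogen) and the LUMO of partner B at -2.7 eV at B3LYP-D3(BJ)/ma-def2-SVP (with p functions on hydrogen). The gap from the HOMO of partner A to the LUMO of partner B at B3LYP-D3(BJ)/ma-def2-SVP (with p functions on hydrogen), 2.8 eV, is smaller than the gap from the HOMO of partner B to the LUMO of partner A at B3LYP-D3(BJ)/ma-def2-SVP (with p functions on hydrogen), 8.0 eV.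

How long is C1-C8 at the saddle point? The optimised structure has C1-C8 measuring 2.06 Å at the transition state. The forecast of 2.10 Å for C1-C8 proved 0.04 Å too long, which counts as a hit. Next comes C1-C8 measuring 1.60 Å at the product end of the path.

How far have the bonds come at that point? In what follows, charges are IAO charges and bond orders are Wiberg bond orders in the IAO basis, at B3LYP-D3(BJ)/ma-def2-SVP (with p functions on hydrogen). The saddle point carries a C1-C8 bond order of 0.47 at the transition state, beside a C8-O4 bond order of 1.46 and a C7-C1 bond order of 1.10. C1-C8 stands at 50% of its change in bond order. The blind forecast that the transition state would be central holds: the transition state is central.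

Charge is the next question. Between the two molecules, partner A has given up 0.46 e of charge at the transition state, and partner B has taken up 0.46 e of charge at the transition state. At one end of the forming bond the calculation compares C1 with a charge of -0.67 e at the reactant end of the path with C1 with a charge of -0.52 e at the transition state. For the other end the pair is C8 with a charge of 0.25 e at the reactant end of the path and C8 with a charge of 0.20 e at the transition state.

Energies now enter the account: unless something else is named, barriers are counted from the separated molecules and given in electronic energy, in a conductor-like polarizable continuum model of dimethyl sulfoxide, at ωB97M-V/def2-TZVP//B3LYP-D3(BJ)/ma-def2-SVP (with p functions on hydrogen); the geometries were optimised in that medium too. Bringing each partner to its geometry at the saddle point has a price. The electronic distortion energy of partner B at B3LYP-D3(BJ)/ma-def2-SVP (with p functions on hydrogen) in a conductor-like polarizable continuum model of dimethyl sulfoxide, 14.6 kcal/mol, is larger than that of partner A, 8.3 kcal/mol. Judged by these costs at this level, the guess that the barrier would come from the nucleophile does not hold, since the electrophile pays more. Set against those two costs is an electronic interaction energy of -22.4 kcal/mol between the two distorted partners at the transition state at B3LYP-D3(BJ)/ma-def2-SVP (with p functions on hydrogen) in a conductor-like polarizable continuum model of dimethyl sulfoxide. Over the whole step the calculation records a reaction energy of -6.0 kcal/mol at ωB97M-V/def2-TZVP//B3LYP-D3(BJ)/ma-def2-SVP (with p functions on hydrogen) in a conductor-like polarizable continuum model of dimethyl sulfoxide, in electronic energy, between the separate, relaxed molecules of the two sides.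

The remaining question is how high the saddle point stands. In the calculation, keeping the structures of the saddle point and of the minima on both sides as B3LYP-D3(BJ)/ma-def2-SVP (with p functions on hydrogen) gave them, the barrier in electronic energy above the separated molecules in a conductor-like polarizable continuum model of dimethyl sulfoxide is 3.2 kcal/mol at B3LYP-D3(BJ)/def2-TZVP, 4.1 kcal/mol at M06-2X/def2-TZVP, 2.0 kcal/mol at PBE0-D3(BJ)/def2-TZVP and 4.1 kcal/mol at ωB97M-V/def2-TZVP. The blind forecast of 12.0 kcal/mol for the barrier in electronic energy above the separated molecules at ωB97M-V/def2-TZVP//B3LYP-D3(BJ)/ma-def2-SVP (with p functions on hydrogen) in a conductor-like polarizable continuum model of dimethyl sulfoxide proved 7.9 kcal/mol too high.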